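`C[Se@@:1](=[O:8])[C:9](C)(CCCC#N)[CH3:4]`

H4-O8 has to be made, and H4-C4 and C9-Se1 have to be broken, in `C[Se@@:1](=[O:8])[C:9](C)(CCCC#N)[CH3:4]>>C[Se:1][OH:8].C[C:9](CCCC#N)=[CH2:4]`.

As drawn, from left to right, this step is a selenoxide syn elimination.

What is the reactant? Its selenium, Se1, carries a methyl group, the oxygen O8 through a double bond, and the carbon C9, and it is drawn with a defined configuration. C9 carries Se1, two methyl groups and a chain of three methylene groups ending in a cyano group. One of those methyl groups is C4, and H4 is one of its hydrogens.

What happens at these atoms? H4 passes from C4 to O8, and C9 parts from Se1. C4-C9 rises to a double bond. The selenium-oxygen bond is drawn double on the left and single on the right.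

What comes out? Two molecules. In the small one, Se1 holds its methyl group and O8, and O8 holds the former H4. The other is an alkene with C4 as its methylene end, and its C9 holds a methyl group and the chain with the cyano group.

One level serves throughout, B3LYP-D3(BJ)/def2-SVP, and the energies are electronic; the structures are the gas-phase ones throughout, and a solvent model is laid on them in single-point calculations; every barrier is taken from the reactant at its lowest located minimum.

This step has a barrier of 19.3 kcal/mol in a conductor-like polarizable continuum model of acetonitrile and one of 19.0 kcal/mol in the SMD (solvation model based on density) continuum model of acetonitrile, and the shift is -0.3 kcal/mol.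

In the class as counted, 148 steps, the shift of the barrier has -0.4 kcal/mol as its median and -0.7 kcal/mol to -0.1 kcal/mol as the span of eight in ten; this step does not belong to those counted and lies within that span.

When a further step of the class is taken up, the barrier in the SMD model of acetonitrile is estimated as the one in the conductor-like model of acetonitrile less 0.4 kcal/mol, in most cases within 0.3 kcal/mol, the span's greatest distance from the median; the margin takes up the spread of the shift: how near a continuum model comes to a real solvent is another matter; at 0.3 kcal/mol the margin is over half of the median's 0.4 kcal/mol: the rule says which way the barrier shifts rather than how far.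

Taking this step as the case, 19.3 kcal/mol less 0.4 kcal/mol is 18.9 kcal/mol; the calculation in the SMD model of acetonitrile gives 19.0 kcal/mol; the two lie 0.1 kcal/mol apart, inside the margin; with nothing taken off the gap would be 0.3 kcal/mol.

How often such an estimate holds was counted on some computed cases of the class; for further cases it may hold less often.

On the same geometries the more reliable ωB97M-V/def2-TZVP puts this step's gas-phase barrier 7.6 kcal/mol higher than B3LYP-D3(BJ)/def2-SVP does.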